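Take nothing on trust that the drawing cannot show: `C[C:3]1=[CH:4][CH2:12][CH2:10][CH:7]=[C:2]1c1ccoc1.[CH2:1]=[CH2:11]>>C[c:3]1[cH:4][cH:12][cH:10][cH:7][c:2]1-c1ccoc1.[CH3:1][CH3:11]`. The first partner, `C[C:3]1=[CH:4][CH2:12][CH2:10][CH:7]=[C:2]1c1ccoc1`, is a six-membered ring with two double bonds. C3 carries a methyl group and its neighbour C2 carries a furan ring. C3 is double-bonded to C4, and C2 is double-bonded to C7. The hydrogens that are to move, H12 and H10, sit on C12 and C10, two neighbouring methylene carbons across the ring from the substituted pair, with C12 bonded to C4 and C10 bonded to C7. C12 and C10 bear hydrogens alone; the methyl group and the furan ring stand on C3 and C2. The second partner, `[CH2:1]=[CH2:11]`, consists of C1 and C11, joined by a double bond, with hydrogens as its only substituents.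

As drawn, from left to right, this step is a transfer of two hydrogens from a dihydroarene to an alkene, drawn as one step.

What must change can be counted from the drawing. H12-C1 and H10-C11 form; H12-C12 and C10-H10 break. C1-C11 drops to a single bond, which leaves `CC`, and the ring comes out as the benzene ring of `Cc1ccccc1-c1ccoc1`. From here on the calculation has to speak. What follows is electronic energy at B3LYP-D3(BJ)/def2-SVP in the gas phase, with each barrier counted from the complex of the two partners, wherever nothing else is named. Bond orders are Wiberg bond orders in the IAO basis.

Start with H12 and H10 and the carbons that are to receive them: how close do they stand to C1 and C11, and what do C12 and C10 hold of them? 24% of the way along the stretch of the path in which the bonds change, the electronic energy at B3LYP-D3(BJ)/def2-SVP in the gas phase lies 17.7 kcal/mol above the complex of the two partners; H12-C1 measures 1.81 Å (bond order 0.08), H10-C11 measures 1.80 Å (0.09), H12-C12 measures 1.11 Å (0.85), C10-H10 measures 1.11 Å (0.84).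

A saddle point has to lie somewhere on this path: where? The transition state is reached at 52% of the stretch of the path in which the bonds change. And how high is it? The climb comes out as a barrier of 28.7 kcal/mol in electronic energy above the complex of the two partners at B3LYP-D3(BJ)/def2-SVP in the gas phase. Beside it stands a barrier of 38.9 kcal/mol in electronic energy above the complex of the two partners at ωB97M-V/def2-TZVP//B3LYP-D3(BJ)/def2-SVP in the gas phase.

H12 and H10 are separate atoms on separate carbons, and a drawing of the two ends leaves their timing open. Do H12-C1 and H10-C11 change one after the other? Along the path H10-C11 and H12-C1 change together. Is one of the pair ahead at the saddle point? H10-C11 and H12-C1 are about equally far along at the transition state. What of the two bonds that break, C10-H10 and H12-C12: does one go while the other holds? Along the path C10-H10 and H12-C12 change together. And at the saddle point, is either of them ahead? C10-H10 and H12-C12 are about equally far along at the transition state. Set a breaking bond against a forming one, C10-H10 against H12-C1: which is ahead? At the transition state, C10-H10 and H12-C1 are about equally far along. Along the path the bonds change in one stage.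

Beyond the saddle point the test is simple: on which carbons do H12 and H10 now sit, C1 and C11 or C12 and C10? 94% of the way along the stretch of the path in which the bonds change, the electronic energy at B3LYP-D3(BJ)/def2-SVP in the gas phase lies 18.2 kcal/mol below the complex of the two partners; H12-C1 measures 1.09 Å (bond order 0.90), H10-C11 measures 1.09 Å (0.90), H12-C12 measures 1.83 Å (0.06), C10-H10 measures 1.83 Å (0.06). The point at 94% of that stretch is not the path's end: its energy stands 24.5 kcal/mol above the minimum at the product end of the path. The calculation gives a -42.7 kcal/mol reaction energy in electronic energy between the minima at the two ends of the path at B3LYP-D3(BJ)/def2-SVP in the gas phase.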